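`CC[C:2]#[N+:3][CH2-:4].FC(F)(F)[CH:7]=[CH2:9]`

One group is swapped and nothing else: the group on C7 is trifluoromethyl in one member and methylseleno in the other. I write both reactions out. The trifluoromethyl member is `CC[C:2]#[N+:3][CH2-:4].FC(F)(F)[CH:7]=[CH2:9]>>CC[C:2]1=[N:3][CH2:4][CH2:9][C@@H:7]1C(F)(F)F`. The methylseleno member is `CC[C:2]#[N+:3][CH2-:4].C[Se][CH:7]=[CH2:9]>>CC[C:2]1=[N:3][CH2:4][CH2:9][C@@H:7]1[Se]C`.

I read the drawing before anything else. The shared partner is `CC[C:2]#[N+:3][CH2-:4]`. C2 carries the ethyl group and N3 sits next to it. C4 is the methylene end beyond N3. The other partner brings C7 and C9, and C7-C9 drops to a single bond, while C2-N3 in the shared partner drops from a triple to a double bond. Two bonds form: C2-C7 and C4-C9. The product has a five-membered ring.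

Now I place the change. The group stands directly on C7, an atom that gains a bond. C9 is the other end of that partner and carries hydrogens alone.

I have three questions. What does the swap do to the barrier? What does the transition state look like in each member, starting at the bond that reaches C7? Where does each step end?

I take the barrier now. Here the level is ωB97M-V/def2-TZVP//B3LYP-D3(BJ)/def2-SVP in the gas phase, energies are told in electronic energy and a barrier is measured from the separated molecules, save where something else is named. Going from the trifluoromethyl member to the methylseleno member raises the barrier in electronic energy above the separated molecules at ωB97M-V/def2-TZVP//B3LYP-D3(BJ)/def2-SVP in the gas phase by 4.1 kcal/mol, from 0.0 kcal/mol to 4.1 kcal/mol.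

Next I open up each transition state. By bond order is meant the Wiberg bond order in the IAO basis, by charge the IAO charge, at B3LYP-D3(BJ)/def2-SVP. C2-C7 reaches the atom bearing the group. C4-C9 reaches the other end of the same partner. Which of the two has come further in the trifluoromethyl member? At the transition state of the trifluoromethyl member, C4-C9 and C2-C7 are about equally far along. And in the methylseleno member? At the transition state of the methylseleno member, C4-C9 and C2-C7 are about equally far along. Where do the transition states stand on the path? The transition state is early in both members.

I go on to the other reacting atoms and to how evenly the bonds change. The two members are about the same in the mean share of their change in bond order that the two forming bonds have made, the charge on C2, the charge on C4, the charge on C9 and the synchronicity, all at the transition state. One atom remains, and it is the one I began with. I look at C7 in both members. The charge on C7 at the transition state of the methylseleno member, -0.28 e, is more negative than that at the transition state of the trifluoromethyl member, -0.22 e.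

Then the far end of the path. The products are `CC[C:2]1=[N:3][CH2:4][CH2:9][C@@H:7]1C(F)(F)F` and `CC[C:2]1=[N:3][CH2:4][CH2:9][C@@H:7]1[Se]C`. Each holds the new ring, with its group still on C7. The reaction energy in electronic energy between the separate, relaxed molecules of the two sides at ωB97M-V/def2-TZVP//B3LYP-D3(BJ)/def2-SVP in the gas phase for the trifluoromethyl member, -80.9 kcal/mol, is lower than that for the methylseleno member, -79.5 kcal/mol.

One check remains. I read the two barriers again at the level that built the geometries. The barrier in electronic energy above the separated molecules at B3LYP-D3(BJ)/def2-SVP in the gas phase for the trifluoromethyl member, -3.3 kcal/mol, is lower than that for the methylseleno member, 1.8 kcal/mol.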